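Notes to self, for later: `c1cc(OC[CH:6]=[CH2:2])ccc1NC(C1CCC1)=O.c1cc(ccc1F)[C:7]#[N+:1][O-:3]>>c1cc(NC(C2CCC2)=O)ccc1OC[C@@H:6]1[CH2:2][C:7](c2ccc(cc2)F)=[N:1][O:3]1`.

The forecaster's first thought on seeing the structures was that the new bonds should form in one step through a single transition state without an intermediate. In kind, the step is a cycloaddition of a nitrile oxide to a terminal alkene. The forecaster was given the structures, the bonds that change, the method and what was asked, and no number.

Reading the drawing for myself. C2 is the terminal carbon of the alkene and C6 is its inner carbon, which carries the methylene group tied to the ether oxygen on the ring. That ring also bears the cyclobutane amide, para to the ether oxygen. In the fluorophenyl nitrile oxide, C7 carries the fluorophenyl ring and is triply bonded to N1. N1 is bonded to O3, which bears the formal negative charge. C2-C7 and C6-O3 are the new bonds. C2-C6 becomes single. In the product C7-N1 is drawn as a double bond and N1-O3 as a single bond. The product has a new five-membered ring.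

Back to the forecast. The forecaster judged the alkene to be essentially unactivated. It thought the para fluorine should change the dipole only slightly. It expected the remote cyclobutane amide to play almost no electronic role. The forecaster expected a strongly exothermic step and therefore an early transition state with the forming bonds long. The forecaster reasoned that the carbon-carbon bond should run ahead of the carbon-oxygen bond. It guessed a shorter distance for C2-C7 than for C6-O3. It argued that the oxygen end of the dipole should bond later at the more substituted carbon C6. The forecaster reasoned that bending the dipole should be the main cost of the barrier. It assumed some dispersion stabilisation between the two partners.

Now the calculation. The origin of energies and structures is OrbMol v2, a neural network potential. The potential mimics ωB97M-V with def2-TZVPD. Energies and geometries both carry a correction from a small network trained on related steps at the potential's target DFT level. Energies are gas-phase electronic energy, counted from the separated molecules.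

How high is the step? The computation yields a barrier that comes to 12.2 kcal/mol. The blind guess of 9.0 kcal/mol for the barrier lies 3.2 kcal/mol under the calculated value. For the overall step the computed energies give a reaction energy that comes to -52.4 kcal/mol between the separated, relaxed molecules of both sides. One initial conformer stands behind the barrier.

GFN2-xTB provided charges and Wiberg bond orders. How far have the bonds changed at the transition state? The forming pair shows a C2-C7 bond order of 0.25 at the transition state and a C6-O3 bond order of 0.18. The bonds present in the reactants show a C2-C6 bond order of 1.71, a C7-N1 bond order of 2.06 and an N1-O3 bond order of 1.39. On charge, the substrate has given up electron density at the transition state, and the fluorophenyl nitrile oxide has taken up electron density at the transition state.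

What about the distances? The optimised product has a C2-C7 separation of 1.51 Å at the path's product end and C6-O3 measuring 1.44 Å at the product end of the path. The optimised saddle point shows C2-C7 at 2.21 Å. The forecast of 2.28 Å for C2-C7 is 0.07 Å longer than the calculated value. The same structure has a C6-O3 distance of 2.27 Å in the transition state. The guess of 2.40 Å for C6-O3 is 0.13 Å longer than the calculated value.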